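In `[BH3-:7][NH3+:3].C[C:2](c1cc(F)cc(F)c1)=[O:5]>>[BH2:7][NH2:3].C[C@@H:2](c1cc(F)cc(F)c1)[OH:5]`, the reacting atoms of the first molecule are a boron and a nitrogen joined by a single bond, with a formal negative charge on B7 and a formal positive charge on N3. Each of these two atoms carries three hydrogens: H7 is one of those on B7, and H3 is one of those on N3. The second molecule is a ketone. Its carbonyl carbon C2 is double-bonded to O5 and carries a methyl group and a six-membered aromatic ring, and that ring has a fluorine atom on each of its two meta positions. C2 bears no hydrogen, and O5 is bonded to C2 alone.

As drawn, from left to right, this step is a transfer of two hydrogens from an amine borane to a carbonyl group.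

Two bonds break and two form among the named atoms. On the amine borane, the B7-H7 bond and the H3-N3 bond break. At the carbonyl group, the new H7-C2 bond joins the boron's hydrogen to the carbon, and the new H3-O5 bond joins the nitrogen's hydrogen to the oxygen. The C2-O5 bond drops to a single bond. The methyl group and the fluorinated ring stay on C2, and no ring forms or opens in the drawn change.

The ketone has become a secondary alcohol: C2 now bears the former H7 and a hydroxyl group as well, has four different substituents and is drawn with one defined configuration. In the second product, B7 and N3 bear two hydrogens each, and neither atom has a formal charge.

Counted from the separated molecules: electronic energies, gas phase, geometries from B3LYP-D3(BJ)/def2-SVP throughout. This step's barrier reads 7.6 kcal/mol at B3LYP/def2-SVP and 2.1 kcal/mol at B3LYP-D3(BJ)/def2-SVP, a move by -5.5 kcal/mol. Its class, 41 steps computed alike, has a median of -5.6 kcal/mol for that change, with eight of ten from -6.4 kcal/mol to -4.8 kcal/mol: this step lies inside that span. The barrier at B3LYP/def2-SVP with the class's median added came within 0.8 kcal/mol of the barrier at B3LYP-D3(BJ)/def2-SVP in eight of ten or more of these steps: allow for as much on a next step of the class. This step's own sum, 2.0 kcal/mol, misses its barrier at B3LYP-D3(BJ)/def2-SVP by 0.1 kcal/mol: within the allowance; with nothing added the two barriers lie 5.5 kcal/mol apart; this step is one of the 41 steps counted.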